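In `N=[C:5]=[CH2:9].[H]/N=[C:1]1/CC[C:4]1=O>>[H]/N=[C:1]1/CC[C:4](=O)[CH2:9]/[C:5]1=N\[H]`, the groups at the reacting atoms can be read straight off the drawing. The steps of its class are taken from two public data sets and computed anew: those in which the same pattern of bonds between the same elements forms, breaks and changes in order. The ring compound `[H]/N=[C:1]1/CC[C:4]1=O` is a ring of four carbons with two neighbouring functional centres: C1 carries an imine nitrogen bearing one hydrogen, and C4 carries a ketone oxygen. C1 and C4 are bonded directly to each other, and two methylene carbons complete the ring on the other side. The second molecule, `[CH2:9]=[C:5]=N`, is a ketenimine: its central carbon C5 is double-bonded to C9 on one side and to a nitrogen bearing one hydrogen on the other, and C9 is a methylene end with two hydrogens. Neither molecule carries any further substituent. In this step two bonds form and one breaks. The methylene end of the ketenimine joins the ketone carbon, and C9-C4 is the new bond. The central carbon of the ketenimine joins the imine carbon, and C5-C1 is the second new bond. The ring bond C4-C1 breaks, and C9-C5 drops to a single bond. At the saddle point the reacting atoms C1, C4, C5 and C9 form a ring of four atoms. The product `[H]/N=[C:1]1/CC[C:4](=O)[CH2:9]/[C:5]1=N\[H]` has a six-membered ring, in which the two carbons of the ketenimine now stand between C1 and C4: C4 is a ketone carbon bonded to the methylene C9, and C5 is an imine carbon bonded to C1. Gas phase, electronic energies, barriers from the separated molecules; the geometries come from B3LYP-D3(BJ)/def2-SVP. At M06-2X/def2-TZVP this step's barrier is 46.8 kcal/mol, at ωB97M-V/def2-TZVP 47.8 kcal/mol: a move by +1.0 kcal/mol. Among the 189 steps of its class computed alike the median move is +0.1 kcal/mol; between -1.0 kcal/mol and +1.5 kcal/mol lie eight of ten: this step lies inside that span. The class's median move, +0.1 kcal/mol, is small: what counts on a next step of this class computed alike is the allowance: the barrier at M06-2X/def2-TZVP with the median added came within 1.4 kcal/mol of the barrier at ωB97M-V/def2-TZVP in eight of ten or more of these steps. On this step itself 46.8 kcal/mol with the median added gives 46.9 kcal/mol, 0.9 kcal/mol from the 47.8 kcal/mol at ωB97M-V/def2-TZVP: within that allowance; without the median added the miss is 1.0 kcal/mol; this step is itself among the 189 steps counted.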